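Where between its two ends does the transition state of this step lie? The step as drawn is `C[O:6][C:5]Cl.CC(C)[SiH:8](C)C>>CC(C)[Si:8](C)(C)[C@@H:5](Cl)[O:6]C`. As drawn, from left to right, this step is an insertion of a singlet carbene into the Si-H bond of a hydrosilane. Partner A is `C[O:6][C:5]Cl`, which bears C5 and O6, and partner B is `CC(C)[SiH:8](C)C`, which bears H8 and Si8.

In partner A, C5 carries two substituents, O6 and a chlorine atom, and no hydrogen. In partner B, Si8 carries H8, two methyl groups and an isopropyl group. Reading across the arrow, two bonds form, C5-Si8 and C5-H8, and one breaks, Si8-H8. In the product `C[O:6][C@H:5](Cl)[Si:8](C)(C)C(C)C`, C5 carries four substituents. Both new bonds end on the same carbon, and the two atoms that arrive there start out joined to each other. This leaves several questions open. How long are the three bonds at the saddle point, and how far has each come? Which partner gives up charge? What does it cost to bring each partner into shape?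

The optimised saddle point has C5-Si8 at 2.19 Å and C5-H8 at 1.74 Å and Si8-H8 at 1.58 Å at the transition state. The path starts with Si8-H8 at 1.50 Å at the reactant end of the path. At its other end stand C5-Si8 at 1.92 Å at the product end of the path and C5-H8 at 1.11 Å.

In what follows, by bond order is meant the Wiberg bond order in the IAO basis, by charge the IAO charge, at B3LYP-D3(BJ)/def2-SVP. The calculation assigns C5-Si8 with a bond order of 0.42 at the transition state and C5-H8 with a bond order of 0.33, beside Si8-H8 with a bond order of 0.57. C5-Si8 has made 51% of its change in bond order, and C5-H8 has made 35% of its change in bond order. Si8-H8 has made 38% of its change in bond order. Which of the two new bonds has come further? At the transition state, C5-H8 is less advanced than C5-Si8. What of O6-C5, drawn as a single bond on both sides of the arrow? The same structure has O6-C5 with a bond order of 1.31 at the transition state. Now the opening question can be taken up. The three forming and breaking bonds have made 41% of their change in bond order on average, and this is a central transition state. And the path as a whole? The path runs in one stage.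

Which partner gives up charge? Partner B has given up 0.12 e of charge at the transition state, and partner A has taken up 0.12 e of charge at the transition state. Atom by atom, Si8 starts with 0.95 e on Si8 at the reactant end of the path and stands at 1.02 e on Si8 at the transition state. H8 starts with -0.18 e on H8 at the reactant end of the path and stands at -0.10 e on H8 at the transition state. C5 starts with 0.01 e on C5 at the reactant end of the path and stands at -0.04 e on C5 at the transition state.

Energies come next. Unless something else is named, barriers are counted from the complex of the two partners and given in electronic energy with zero-point energy, in the gas phase, at ωB97M-V/def2-TZVP//B3LYP-D3(BJ)/def2-SVP. What does the change of shape cost each partner? The electronic distortion energy of partner A at B3LYP-D3(BJ)/def2-SVP in the gas phase, 3.6 kcal/mol, is smaller than that of partner B, 8.9 kcal/mol. Set against these costs stands an electronic interaction energy of -6.9 kcal/mol between the two distorted partners at the transition state at B3LYP-D3(BJ)/def2-SVP in the gas phase. How high is the barrier? The calculation gives a barrier that comes to 12.3 kcal/mol in electronic energy with zero-point energy above the complex of the two partners at ωB97M-V/def2-TZVP//B3LYP-D3(BJ)/def2-SVP in the gas phase. Where does the step end? The computed path closes with a -56.1 kcal/mol reaction energy in electronic energy with zero-point energy between the minima at the two ends of the path at ωB97M-V/def2-TZVP//B3LYP-D3(BJ)/def2-SVP in the gas phase.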